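Question: for the addition of `CC(=O)[CH:5]=[N+:8]=[N-:6]` to `C/[CH:2]=[CH:9]/C`, giving `CC(=O)[C@H]1N=N[C@@H](C)[C@@H]1C`, how high is the barrier, how long are the two new bonds at the saddle point, and where on the path does that saddle point lie?

On seeing the structures, the forecaster pictured the diazo compound adding through its carbon end and its terminal nitrogen across the double bond of the alkene. It reasoned that the acyl group on the diazo carbon would pull electron density out of that molecule and leave its carbon a weaker nucleophile. The forecaster judged the alkene, with its two methyl groups, to be a weak acceptor as well. Neither orbital interaction was expected to stand out, so the barrier should come out above that of an activated alkene. The forecaster thought that the methyl groups would add only a small further entropic cost to the usual cost of bringing two molecules into one. On the lengths, the forecaster argued that the acyl group would make the terminal nitrogen the more reactive end, but it mistakenly reasoned that a nitrogen-carbon contact would be intrinsically longer at that stage of approach (a nitrogen-carbon bond is in fact intrinsically shorter than a carbon-carbon one). The carbon-carbon contact was therefore expected to be the shorter of the two. Both contacts should still be long compared with their final values, and the forecaster inferred from this an early saddle point.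

Now the structures as drawn. To fix the names, partner A is `CC(=O)[CH:5]=[N+:8]=[N-:6]`, which bears C5, N6 and N8, and partner B is `C/[CH:2]=[CH:9]/C`, which bears C2 and C9. C5-C2 forms and N6-C9 forms, so a five-membered ring closes, made of C5, N8, N6, C9 and C2. C2-C9 drops to a single bond, and so does C5-N8. At the transition state the reacting atoms form a ring of five atoms, with the carbonyl group of partner A turned s-trans to the reacting C5-N8 double bond.

The geometry comes ahead of the energies. For the carbon-carbon contact the optimised saddle point has a C5-C2 distance of 2.24 Å at the transition state, against a C5-C2 distance of 1.53 Å at the product end of the path. The blind forecast of 2.25 Å for C5-C2 at the transition state was 0.01 Å too long, which counts as a hit. The nitrogen-carbon contact comes with an N6-C9 distance of 2.19 Å and ends at an N6-C9 distance of 1.49 Å at the product end of the path. On this second length, the blind forecast of 2.45 Å for N6-C9 at the transition state was 0.26 Å too long. The saddle point is marked by a single imaginary frequency of 473i cm-1.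

The next question is how far the bonding has changed there. A word on definitions: the charges are IAO charges and the bond orders are of Wiberg's kind, in the IAO basis, at B3LYP-D3(BJ)/def2-SVP. In these terms the bond order of C5-C2 at the transition state, 0.35, and that of N6-C9, 0.34, are about the same. Expressed as progress, the two forming bonds have made 35% of their change in bond order on average at the transition state. Among the bonds already present, the analysis shows a C2-C9 bond order of 1.52, a C5-N8 bond order of 1.22 and an N8-N6 bond order of 2.25. As to the place of the saddle point on the path, the blind forecast that the transition state would be early holds: the saddle point is early.

What remains is the energy, and the convention is this: barriers are counted from the separated molecules; unless something else is named they are given in free energy (harmonic, 1 atm), in the gas phase, at B3LYP-D3(BJ)/def2-TZVP//B3LYP-D3(BJ)/def2-SVP. Bending the two molecules into their shapes at the saddle point has a price, and the electronic distortion energy of partner A at B3LYP-D3(BJ)/def2-SVP in the gas phase, 24.8 kcal/mol, is larger than that of partner B, 9.6 kcal/mol. Set against this price is an electronic interaction energy of -17.8 kcal/mol between the two distorted partners at the transition state at B3LYP-D3(BJ)/def2-SVP in the gas phase. The frontier orbitals of the two molecules can be paired in two ways, and the gap from the HOMO of partner A to the LUMO of partner B at B3LYP-D3(BJ)/def2-SVP, 7.5 eV, is larger than the gap from the HOMO of partner B to the LUMO of partner A at B3LYP-D3(BJ)/def2-SVP, 4.4 eV. At this level the gaps lie further apart than was suggested by the forecaster's guess that neither orbital interaction would stand out. For the whole reaction the calculation finds a -4.4 kcal/mol reaction energy in free energy (harmonic, 1 atm) between the separate, relaxed molecules of the two sides at B3LYP-D3(BJ)/def2-TZVP//B3LYP-D3(BJ)/def2-SVP in the gas phase. On the electronic surface of the geometry optimisation the climb is a barrier of 16.7 kcal/mol in electronic energy above the separated molecules at B3LYP-D3(BJ)/def2-SVP in the gas phase. The answer to the first part of the question is a barrier of 33.3 kcal/mol in free energy (harmonic, 1 atm) above the separated molecules at B3LYP-D3(BJ)/def2-TZVP//B3LYP-D3(BJ)/def2-SVP in the gas phase. The blind forecast of 30.0 kcal/mol for the barrier in free energy (harmonic, 1 atm) above the separated molecules at B3LYP-D3(BJ)/def2-TZVP//B3LYP-D3(BJ)/def2-SVP in the gas phase was 3.3 kcal/mol too low. B3LYP-D3(BJ)/def2-TZVP puts this step's reaction energy too high: on the same geometries ωB97M-V/def2-TZVP gives -16.0 kcal/mol in free energy.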